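The drawn reaction, `Clc1cccc([N:5]=[N+:3]=[N-:1])c1.COC[C:8]#[CH:9]>>COC[c:8]1[n:5](-c2cccc(Cl)c2)[n:3][n:1][cH:9]1`, puts a chlorine-bearing phenyl ring on N5 of the azide chain, with N3 in the middle and N1 at the free end. In the other partner, C8 carries the methoxymethyl group, and C9 is the terminal carbon with its hydrogen. As drawn, from left to right, this step is a 1,3-dipolar cycloaddition of an azide to an alkyne. Two bonds form, N5-C8 and N1-C9, and a ring closes through N5, N3, N1, C9 and C8. In the product the aryl ring and the methoxymethyl group therefore stand on neighbouring ring atoms.

From these structures one would expect the substituents to matter only in a limited way for the barrier. The forecaster reasoned that the chlorine-bearing ring would make the azide a slightly better electrophilic partner. The methoxymethyl group was expected to be a weak donor at best. Neither partner should be strongly polarized, and the frontier orbital gaps should stay wide. Bringing the aryl ring and the methoxymethyl group close in the transition state should add some cost. The forecaster concluded that the step would be sluggish. For the whole step, the forecaster reasoned that a triple bond and the azide's cumulated system would be traded for a ring with two new bonds. Losing the azide's charge separation should add to the gain, and the neighbouring groups in the product should trim it slightly.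

Unless something else is named, an energy here is an electronic energy at ωB97M-V/def2-TZVP on geometries from B3LYP-D3(BJ)/def2-SVP in the gas phase and a barrier is counted from the separated molecules. The calculation places the saddle point at a barrier of 17.4 kcal/mol in electronic energy above the separated molecules at ωB97M-V/def2-TZVP//B3LYP-D3(BJ)/def2-SVP in the gas phase. The blind forecast of 25.0 kcal/mol for the barrier in electronic energy above the separated molecules at ωB97M-V/def2-TZVP//B3LYP-D3(BJ)/def2-SVP in the gas phase lies 7.6 kcal/mol over the calculated value.

The count can also begin at the complex that the partners form, and that start gives a barrier of 22.5 kcal/mol in electronic energy above the complex of the two partners at ωB97M-V/def2-TZVP//B3LYP-D3(BJ)/def2-SVP in the gas phase. Counted from the complex of the two partners the barrier in electronic energy at B3LYP-D3(BJ)/def2-SVP in the gas phase is 7.4 kcal/mol higher than counted from the separated molecules. The depth of the complex is no sharp number here: in a double-zeta basis close partners borrow each other's basis functions, and that lowers both the complex and the transition state by a few kcal/mol against the separated molecules.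

The next question is the level of theory, with the structures kept as they are. The barrier in electronic energy above the separated molecules in the gas phase, always with the saddle point and the minima on both sides as optimised at B3LYP-D3(BJ)/def2-SVP, comes to 9.8 kcal/mol at B3LYP-D3(BJ)/def2-SVP, 8.4 kcal/mol at B3LYP-D3(BJ)/6-31G(d), 20.3 kcal/mol at M06-2X/def2-TZVP, 14.2 kcal/mol at ωB97X-D/def2-SVP and 17.4 kcal/mol at ωB97M-V/def2-TZVP. Set beside the level of the geometries, in electronic energy in the gas phase, the change from B3LYP-D3(BJ)/def2-SVP to B3LYP-D3(BJ)/6-31G(d)//B3LYP-D3(BJ)/def2-SVP lowers the barrier, counted from the separated molecules, by 1.4 kcal/mol. The second comparison is with a different functional and basis set: in electronic energy in the gas phase, the change from B3LYP-D3(BJ)/def2-SVP to M06-2X/def2-TZVP//B3LYP-D3(BJ)/def2-SVP raises the barrier, counted from the separated molecules, by 10.5 kcal/mol. In the third comparison, in electronic energy in the gas phase, the change from B3LYP-D3(BJ)/def2-SVP to ωB97X-D/def2-SVP//B3LYP-D3(BJ)/def2-SVP raises the barrier, counted from the separated molecules, by 4.4 kcal/mol.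

The step leads to the ring as drawn. The path ends with a -68.2 kcal/mol reaction energy in electronic energy between the minima at the two ends of the path at ωB97M-V/def2-TZVP//B3LYP-D3(BJ)/def2-SVP in the gas phase. The calculation also has a -66.8 kcal/mol reaction energy in electronic energy between the minima at the two ends of the path at B3LYP-D3(BJ)/def2-SVP in the gas phase. The two sides show a -73.3 kcal/mol reaction energy in electronic energy between the separate, relaxed molecules of the two sides at ωB97M-V/def2-TZVP//B3LYP-D3(BJ)/def2-SVP in the gas phase. On the energy of the whole step, the blind forecast of -58.0 kcal/mol for the reaction energy in electronic energy between the separate, relaxed molecules of the two sides at ωB97M-V/def2-TZVP//B3LYP-D3(BJ)/def2-SVP in the gas phase lies 15.3 kcal/mol over the calculated value.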